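The reaction of the (methoxycarbonyl)methyl member is drawn as `CC/[CH:1]=[N+:4](/C)[CH2-:3].COC(=O)C[C:9]#[CH:5]>>CC[C@H:1]1[N:4](C)[CH2:3][CH:5]=[C:9]1CC(=O)OC`. In `[CH2-:3]/[N+:4](C)=[CH:1]\CC`, C1 carries an ethyl group, C3 is a bare methylene end, and N4 carries a methyl group. On the alkyne, C5 carries only hydrogen and C9 carries the group that varies. In `[CH:5]#[C:9]CC(=O)OC` that group is a methylene that bears the ester group. In `[CH:5]#[C:9]C1OCCO1` it is the 1,3-dioxolan-2-yl ring, whose carbon between the two oxygens is bonded directly to C9. Two bonds form, C1-C9 and C3-C5, and a ring of five atoms closes. The varied group stands on an atom that takes a new bond.

What should such a change do? The forecaster reasoned that neither group was conjugated with the triple bond. The ester group should act on the alkyne only weakly through its methylene link. The acetal carbon with its two oxygens should pull somewhat harder on the alkyne and should favour the addition slightly. That same branched carbon next to C9 was expected to hamper the approach of C1. The forecaster judged both effects small and opposed, and it concluded that the two barriers would come out about the same.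

Energies are given in electronic energy at ωB97M-V/def2-TZVP//B3LYP-D3(BJ)/def2-SVP in the gas phase and a barrier is counted from the complex of the two partners, unless something else is named. The blind forecast that the two barriers would come out about the same does not hold: the barrier in electronic energy above the complex of the two partners at ωB97M-V/def2-TZVP//B3LYP-D3(BJ)/def2-SVP in the gas phase for the (methoxycarbonyl)methyl member, 5.2 kcal/mol, is higher than that for the 1,3-dioxolan-2-yl member, 3.7 kcal/mol. As to size, the blind forecast of 0.6 kcal/mol for the gap between the two barriers in electronic energy above the complex of the two partners at ωB97M-V/def2-TZVP//B3LYP-D3(BJ)/def2-SVP in the gas phase came out 0.9 kcal/mol too small.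

What does the change of group do to the barrier? The barrier in electronic energy above the complex of the two partners at ωB97M-V/def2-TZVP//B3LYP-D3(BJ)/def2-SVP in the gas phase of the 1,3-dioxolan-2-yl member lies 1.5 kcal/mol below that of the (methoxycarbonyl)methyl member. The calculation also has a 4.2 kcal/mol barrier in electronic energy above the complex of the two partners at B3LYP-D3(BJ)/def2-SVP in the gas phase for the (methoxycarbonyl)methyl member. Beside it stands a 2.6 kcal/mol barrier in electronic energy above the complex of the two partners at B3LYP-D3(BJ)/def2-SVP in the gas phase for the 1,3-dioxolan-2-yl member.

Now the saddle point. The group stands on C9, and the bond to that atom is C1-C9. The optimised structure has lengths of 2.55 Å for C1-C9 and 2.46 Å for C3-C5 at the transition state of the (methoxycarbonyl)methyl member. Its counterpart has lengths of 2.52 Å for C1-C9 and 2.53 Å for C3-C5 at the transition state of the 1,3-dioxolan-2-yl member.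

How far has each bond come in these two structures? Bond orders are Wiberg bond orders in the IAO basis, at B3LYP-D3(BJ)/def2-SVP. At the transition state of the (methoxycarbonyl)methyl member, C3-C5 and C1-C9 are about equally far along, and C3-C5 and C1-C9 are about equally far along at the transition state of the 1,3-dioxolan-2-yl member. On the position along the path, the transition state is early in both members. Side by side, the two members are about the same in the C1-C9 distance, the mean share of their change in bond order that the two forming bonds have made and the synchronicity, all at the transition state.

The step ends at the rings drawn as `CC[C@@H]1C(CC(=O)OC)=CCN1C` and `CC[C@H]1C(C2OCCO2)=CCN1C`, and the reaction energy in electronic energy between the minima at the two ends of the path at ωB97M-V/def2-TZVP//B3LYP-D3(BJ)/def2-SVP in the gas phase for the (methoxycarbonyl)methyl member, -81.5 kcal/mol, is higher than that for the 1,3-dioxolan-2-yl member, -83.7 kcal/mol.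

Back at the saddle point, the bond to the terminal carbon C5 is left to compare: C3-C5 at the transition state of the 1,3-dioxolan-2-yl member, 2.53 Å, is longer than that bond at the transition state of the (methoxycarbonyl)methyl member, 2.46 Å.

Does the C3-C5 distance at the transition state go along with the barrier here?

In this pair the lower barrier in electronic energy above the complex of the two partners at ωB97M-V/def2-TZVP//B3LYP-D3(BJ)/def2-SVP in the gas phase goes with the longer C3-C5 distance at the transition state.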